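`CC(C)O[C:3](=[O:4])[CH:6]=[C:8]=[O:7].FC(F)(F)[C:5]#[CH:1]>>CC(C)O[c:3]1[o:4][c:5](C(F)(F)F)[cH:1][c:8](=[O:7])[cH:6]1`

`C[C:3](=[O:4])[CH:6]=[C:8]=[O:7].FC(F)(F)[C:5]#[CH:1]>>C[c:3]1[o:4][c:5](C(F)(F)F)[cH:1][c:8](=[O:7])[cH:6]1`

The two reactions shown share their class: either one, taken from left to right as drawn, is a [4+2] cycloaddition of an alpha-oxoketene with an alkyne to a 4H-pyran-4-one.

The isopropoxy member carries an isopropoxy group on C3 where the methyl member carries a methyl group, attached through its oxygen in the one case and through its carbon in the other. On the left-hand side of each member stand two molecules. In the alpha-oxoketene, C3 bears a double-bonded O4 and is joined to C6, C6 is double-bonded to C8, and C8 is double-bonded to O7. In the alkyne, the triple bond C5-C1 has the trifluoromethyl group on C5 and a hydrogen on C1. The right-hand side of each member is one molecule with a six-membered ring. Its ring runs from C3 through O4, C5, C1, C8 and C6 back to C3. Two bonds are new on the right-hand side, the same two in both members: O4-C5 forms and C8-C1 forms. No bond between two atoms is gone. Within the ring, O4-C3 drops to a single bond, C6-C8 drops to a single bond, C3-C6 rises to a double bond, and C5-C1 is drawn as a double bond in place of the triple bond. The changed group sits on C3 on both sides of each reaction, and C3 is itself an atom whose bonds change. O4, an end of the new bond O4-C5, is bonded directly to C3. C8, an end of the new bond C8-C1, is separated from C3 by C6.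

The four numbers rest on the structures optimised in the gas phase; the reaction energies compared are electronic ones, from the single level B3LYP-D3(BJ)/def2-SVP; both reaction energies are defined alike: the difference between the separate, relaxed molecules of the two sides, with the left-hand side subtracted; lower means further towards the negative; at 1.0 kcal/mol or less apart, two reaction energies are too close to call. The isopropoxy member has a reaction energy of -51.8 kcal/mol in the gas phase, the methyl member one of -66.6 kcal/mol, so that the methyl member lies 14.8 kcal/mol lower. In a conductor-like polarizable continuum model of toluene the isopropoxy member shows a reaction energy of -51.9 kcal/mol, the methyl member one of -65.9 kcal/mol: the methyl member is lower in reaction energy by 14.0 kcal/mol. The methyl member's reaction energy less the isopropoxy member's equals the energy of an exchange on paper, in which the methyl member's reaction runs forwards and the isopropoxy member's backwards. On going from the gas phase to the conductor-like model of toluene the reaction energy of the isopropoxy member shifts by -0.1 kcal/mol, the one of the methyl member by +0.7 kcal/mol; with its sign, the difference is -14.8 kcal/mol before and -14.0 kcal/mol after the change, 0.8 kcal/mol apart. From 229 reactions of this class 333 pairs were formed and counted: a pair's difference changes by a median of 0.2 kcal/mol, against 0.6 kcal/mol for a reaction energy alone, both as sizes; in eight pairs out of ten the change is 0.5 kcal/mol or less; 217 pairs can be ranked in the gas phase, and in the conductor-like model of toluene the ranking is unchanged in 207, reversed in none and lost, as too close, in 10; this pair was itself counted. In the case of one more pair from this class, no correction is applied: the difference in the gas phase is taken over in the conductor-like model of toluene, and eight times out of ten that misses by 0.5 kcal/mol or less; of the 217 ranked pairs the ranking survives in 207; single reaction energies are shifted at least twice as much, 0.6 kcal/mol against 0.2 kcal/mol in the median; the 0.5 kcal/mol reflects how the differences scatter, not how accurate the continuum model is. The rule, applied to this pair, misses by 0.8 kcal/mol, outside the 0.5 kcal/mol allowed; the methyl member stays the lower member, in the gas phase and in the conductor-like model of toluene.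

How often such an estimate holds was counted on some computed cases of the class; for further cases it may hold less often.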